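Take the reaction as drawn: `COC(=O)c1ccc([S@@:5](=O)[O:8][CH2:3][CH:7]=[CH2:2])cc1>>COC(=O)c1ccc([S@:5](=O)([CH2:2][CH:7]=[CH2:3])=[O:8])cc1`. What sits on the reacting atoms? You can read it straight off the left-hand side. S5 carries an oxo oxygen, an aromatic ring with a methyl ester group para to the sulfur, and O8, and the reactant is drawn with a defined configuration at S5. O8 is the link to the allyl chain: it is bonded to C3, a methylene carbon. C3 is bonded to C7, a carbon with one hydrogen, and C7 is double-bonded to C2, the terminal methylene end of the chain. The step drawn here, read from left to right, is a [2,3] rearrangement of an allyl sulfinate to an allyl sulfone.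

Which bonds have to change? Look at the two ends of the chain. C3-O8 breaks and C2-S5 forms. Within the chain, C2-C7 drops to a single bond and C7-C3 rises to a double bond, and on the sulfur O8-S5 rises to a double bond. What does each atom bear in the product? S5 now has two oxo oxygens and a carbon of the chain in place of the oxygen link. C2 is a methylene group between S5 and C7, and C3 is the new terminal methylene end. And at the saddle point? There the reacting atoms S5, O8, C3, C7 and C2 form a ring of five atoms.

Barriers from the reactant at its lowest located minimum, in electronic energy, in the gas phase, on geometries optimised at B3LYP-D3(BJ)/def2-SVP. From B3LYP/def2-SVP to B3LYP-D3(BJ)/def2-SVP this step's barrier goes from 35.3 kcal/mol to 35.0 kcal/mol: by -0.3 kcal/mol. That move has a median of -1.1 kcal/mol in its class (38 steps computed alike) and runs from -2.2 kcal/mol to -0.3 kcal/mol in eight of ten: this step lies at the upper edge of that span. For a next step computed alike expect the barrier at B3LYP-D3(BJ)/def2-SVP within 1.1 kcal/mol of its barrier at B3LYP/def2-SVP plus the class's median: the sum lay that near in eight of ten or more of the steps counted. With nothing added this step's barriers at B3LYP/def2-SVP and at B3LYP-D3(BJ)/def2-SVP lie 0.3 kcal/mol apart; once the median is added the distance is 0.8 kcal/mol (the sum: 34.2 kcal/mol): within the allowance; on this step the median added makes the miss larger, not smaller. This step belongs to the 38 steps counted.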